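How high is the barrier of this step, and how far does that figure depend on the calculation behind it?

Start from the structures as drawn: `CC(C)[C:6](=[CH2:3])[CH2:7][B-:5](F)(F)[N+:1](C)=[CH2:2]>>CC(C)[C:6]([CH2:3][CH2:2][N:1](C)[B:5](F)F)=[CH2:7]`. The step drawn here, read from left to right, is a transfer of the allyl group from boron to the imine carbon within the adduct of an allylborane with an imine, over a ring of six, giving an aminoborane.

Look at what sits on the reacting atoms. B5 carries two fluorine atoms and a formal negative charge, and it is bonded to C7 and N1. N1 carries a methyl group and a formal positive charge, and a double bond joins it to C2, a methylene end. C7 is a methylene carbon linking B5 to C6. C6 carries an isopropyl group, and a double bond joins it to C3, a second methylene end.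

In the step, the C3-C2 bond forms and the C7-B5 bond breaks. C6-C7 rises to a double bond, while C3-C6 and N1-C2 each drop to a single bond. In the product, C7 is the methylene end of the double bond at C6, a chain through C3 and C2 links C6 to N1, and N1 and B5 carry no formal charge. B5 now has three neighbours: its two fluorine atoms and N1.

Geometries from B3LYP-D3(BJ)/def2-SVP; on them electronic energies in the gas phase, barriers from the reactant at its lowest located minimum. The barrier of this step: 5.0 kcal/mol at B3LYP/def2-SVP; 3.7 kcal/mol at B3LYP-D3(BJ)/def2-SVP; the move, -1.3 kcal/mol. Computed alike, 192 steps of its class show a median move of -1.5 kcal/mol; between -2.7 kcal/mol and -0.6 kcal/mol fall eight of ten moves: this step lies inside that span. The barrier at B3LYP/def2-SVP with the class's median added came within 1.2 kcal/mol of the barrier at B3LYP-D3(BJ)/def2-SVP in eight of ten or more of these steps: allow for as much on a next step of the class. By themselves this step's two barriers differ by 1.3 kcal/mol; with the median added the sum reads 3.5 kcal/mol and misses by 0.2 kcal/mol: within the allowance. The 192 steps counted include this step.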